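Which bonds have to be made, and which broken? Read them off the labelled atoms of this reaction: `CO[C:5]([N-:8][N+:7]#[C:3]C)=[O:6]>>CO[c:5]1[n:8][n:7][c:3](C)[o:6]1`. As drawn, from left to right, this step is a ring closure of an N-acyl nitrile imine to a 1,3,4-oxadiazole.

Take the reactant with me, atom by atom. You have one open chain, and it runs from the methyl group through C3, N7, N8 and C5 to O6. C3 carries that methyl group and is joined to N7 by a triple bond. N7 bears a formal positive charge. N8, its neighbour, bears a formal negative charge and is also bonded to C5. And what sits on C5? Three partners: N8, the oxygen of a methoxy group, and O6, held by a double bond. You will find no hydrogen on any of the five chain atoms.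

So what has to be made? One bond, C3-O6, between the carbon near one end of the chain and the oxygen at the other. What has to be broken? As drawn, no bond is lost outright; three bonds change their order instead. C5-O6 drops to a single bond. N8-C5 rises to a double bond. C3-N7 gives up its triple bond and stands as a double bond in the product.

And what do you have at the end? A new five-membered ring of O6, C5, N8, N7 and C3, with both formal charges gone, the methyl group still on C3 and the methoxy group still on C5.

Both barriers count from the reactant at its lowest located minimum, at B3LYP-D3(BJ)/def2-SVP in the gas phase, with geometries and harmonic frequencies of that level; in this class one molecule passes through the saddle point. Added here is the change in zero-point energy, the energy that a molecule's vibrations keep even at absolute zero. In electronic energy 11.8 kcal/mol, with zero-point energy 11.4 kcal/mol: this reaction's correction comes to -0.4 kcal/mol. Over 97 counted reactions of the class: a median of -0.4 kcal/mol, -0.5 kcal/mol to -0.3 kcal/mol for four in five. Taking 0.4 kcal/mol off the electronic barrier of each of these reactions gave the one with zero-point energy to within 0.1 kcal/mol in at least four cases in five: the margin to keep. For this reaction the median correction gives 11.4 kcal/mol, the computed barrier 11.4 kcal/mol: a gap of 0.0 kcal/mol, inside the margin.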